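`C[B:1](C)[C@H:5]1[CH:4]=[CH:8][CH:6]=[C:2]1C1CC1>>C[B:1](C)[C@@H:4]1[CH:5]=[C:2](C2CC2)[CH:6]=[CH:8]1`

`C[B:1](C)[C@H:5]1[CH:4]=[CH:8][CH:6]=[C:2]1c1ccc(C#N)cc1>>C[B:1](C)[C@@H:4]1[CH:5]=[C:2](c2ccc(C#N)cc2)[CH:6]=[CH:8]1`

Each of the two reactions drawn here, read from left to right, is a [1,5]-sigmatropic shift of a boryl group around a cyclopentadiene ring.

The single change between the two structures is the group on C2: a cyclopropyl ring in the cyclopropyl member, a 4-cyanophenyl group in the 4-cyanophenyl member. The cyclopropyl ring is bonded to C2 through one of its three carbons. The benzene ring of the 4-cyanophenyl group is bonded to C2 through the carbon opposite the one bearing the cyano group. All else in the two reactants is common. Each contains a five-membered carbon ring, running C5, C4, C8, C6, C2 and back to C5, with C4 doubly bonded to C8 and C6 doubly bonded to C2. C5 is the saturated ring carbon; it carries one hydrogen and the boron atom B1, and B1 carries two methyl groups. In both members, B1-C4 forms and B1-C5 breaks in the same step. Within the ring, C5-C2 rises to a double bond and C8-C6 rises to a double bond, while C4-C8 drops to a single bond and C6-C2 drops to a single bond. The varied group stands on C2, an atom that is part of neither B1-C4 nor B1-C5; C2 is the ring neighbour of C5, the carbon that loses boron. In each product, C4 is the saturated ring carbon, carrying one hydrogen and B1 with its two methyl groups, and the varied group stands on C2, which is joined to C4 through C5.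

For either member a barrier is the height above the reactant at its lowest located minimum; all barriers here are electronic energies in the gas phase; the energies at both levels rest on the geometries optimised at B3LYP-D3(BJ)/def2-SVP; gaps of 1.0 kcal/mol or less are left uncalled. The barriers at B3LYP/def2-SVP are 3.1 kcal/mol for the cyclopropyl member and 4.6 kcal/mol for the 4-cyanophenyl member, a gap of 1.5 kcal/mol with the cyclopropyl member as the lower. At B3LYP-D3(BJ)/def2-SVP one finds a barrier of 3.6 kcal/mol for the cyclopropyl member and of 5.3 kcal/mol for the 4-cyanophenyl member; the cyclopropyl member's is the lower by 1.7 kcal/mol. The barriers move by +0.5 kcal/mol for the cyclopropyl member and by +0.7 kcal/mol for the 4-cyanophenyl member between B3LYP/def2-SVP and B3LYP-D3(BJ)/def2-SVP; the 4-cyanophenyl member's barrier less the cyclopropyl member's makes a gap of +1.5 kcal/mol before the change and of +1.7 kcal/mol after, a move of 0.2 kcal/mol. Across 71 counted pairs of 53 reactions in this class, a single barrier moves by a median of 0.5 kcal/mol, the gap of a pair by a median of 0.3 kcal/mol, signs left aside; eight of ten gaps keep within 0.7 kcal/mol; among the 38 pairs with a called gap at B3LYP/def2-SVP the order is the same at B3LYP-D3(BJ)/def2-SVP for 35, the other way round for none and too close to call for 3; this pair is among those counted. When a further pair of the class is taken up, carry the gap over from B3LYP/def2-SVP to B3LYP-D3(BJ)/def2-SVP unchanged and allow 0.7 kcal/mol, which covers eight cases of ten; against a gap's 0.3 kcal/mol, a barrier's own median move is 0.5 kcal/mol: more, but not twice as much; none of these numbers says how accurate either level is. With 0.2 kcal/mol, the move of this pair's gap lies within the 0.7 kcal/mol that eight of ten keep; and the order stands: the lower barrier is the cyclopropyl member's at B3LYP/def2-SVP and at B3LYP-D3(BJ)/def2-SVP.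

How often such an estimate holds was counted on some computed cases of the class; for further cases it may hold less often.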